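The bonds to make, on the drawing `C=C/C=C/[c:4]1o[cH:3][cH:6][cH:1]1.C1COC([CH:2]=[O:9])O1>>C=C/C=C/[C@:4]12O[C@H:3]([CH:6]=[CH:1]1)[C@H:2](C1OCCO1)[O:9]2`, are C3-C2 and C4-O9. On the left, C3 and C4 are the two carbons beside the oxygen of the furan ring: C3 carries a hydrogen and C4 carries the dienyl chain. The aldehyde on the dioxolane ring supplies the other ends, C2 and O9. Nothing is drawn as cut outright. C2-O9 drops to a single bond, C3-C6 and C1-C4 drop to single bonds, and C6-C1 rises to a double bond. On the right, C4 and C3 are bridged twice: by the old ring oxygen and by the new link through O9 and C2. The dioxolane ring stays on C2 as drawn.

As drawn, from left to right, this step is a hetero-Diels-Alder reaction of a diene with a heterodienophile.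

As somebody who plans reactions, I want a barrier for this step, and I want to see how much that number depends on the level of theory. How high is the barrier at the level of the geometry? What does each other level give for this saddle point? And what lies between the two sides of the drawing?

The saddle point and the minima on both sides were optimised at B3LYP-D3(BJ)/def2-SVP in the gas phase. At that saddle point the reacting atoms form a ring of six atoms, and the shape is endo. Every other level is a single point on those geometries.

The setting, unless another is named: electronic energy, B3LYP-D3(BJ)/def2-SVP, the gas phase, with a barrier measured from the separated molecules. This step has a barrier that comes to 16.6 kcal/mol above the separated molecules, in electronic energy at B3LYP-D3(BJ)/def2-SVP in the gas phase.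

Now the other levels, one after another. With the dispersion term taken away, the calculation has a barrier that comes to 25.0 kcal/mol above the separated molecules, in electronic energy at B3LYP/def2-SVP//B3LYP-D3(BJ)/def2-SVP in the gas phase. With that term in place and a new basis set, there is a barrier that comes to 21.1 kcal/mol above the separated molecules, in electronic energy at B3LYP-D3(BJ)/def2-TZVP//B3LYP-D3(BJ)/def2-SVP in the gas phase. A second functional on that basis set brings a barrier that comes to 20.6 kcal/mol above the separated molecules, in electronic energy at M06-2X/def2-TZVP//B3LYP-D3(BJ)/def2-SVP in the gas phase. A third functional, again on that basis set, brings a barrier that comes to 16.3 kcal/mol above the separated molecules, in electronic energy at PBE0-D3(BJ)/def2-TZVP//B3LYP-D3(BJ)/def2-SVP in the gas phase.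

The two sides of the drawing are a separate question. For the optimised minima the calculation has a reaction energy that comes to 7.9 kcal/mol between the separate, relaxed molecules of the two sides, in electronic energy at B3LYP-D3(BJ)/def2-SVP in the gas phase. With the dispersion term taken away, the entry is a reaction energy that comes to 16.5 kcal/mol between the separate, relaxed molecules of the two sides, in electronic energy at B3LYP/def2-SVP//B3LYP-D3(BJ)/def2-SVP in the gas phase. The new basis set brings a reaction energy that comes to 13.1 kcal/mol between the separate, relaxed molecules of the two sides, in electronic energy at B3LYP-D3(BJ)/def2-TZVP//B3LYP-D3(BJ)/def2-SVP in the gas phase. The second functional has a reaction energy that comes to 4.7 kcal/mol between the separate, relaxed molecules of the two sides, in electronic energy at M06-2X/def2-TZVP//B3LYP-D3(BJ)/def2-SVP in the gas phase. The third has a reaction energy that comes to 4.1 kcal/mol between the separate, relaxed molecules of the two sides, in electronic energy at PBE0-D3(BJ)/def2-TZVP//B3LYP-D3(BJ)/def2-SVP in the gas phase.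

How large is each shift in the barrier against the level of the geometry? Start with the dispersion term: at B3LYP-D3(BJ)/def2-SVP, in electronic energy, the D3(BJ) dispersion term lowers the barrier, counted from the separated molecules, by 8.4 kcal/mol. Next comes the new basis set: set against B3LYP-D3(BJ)/def2-SVP, B3LYP-D3(BJ)/def2-TZVP//B3LYP-D3(BJ)/def2-SVP raises the barrier, counted from the separated molecules, by 4.5 kcal/mol; both barriers are in electronic energy in the gas phase. For the second functional, set against B3LYP-D3(BJ)/def2-SVP, M06-2X/def2-TZVP//B3LYP-D3(BJ)/def2-SVP raises the barrier, counted from the separated molecules, by 4.0 kcal/mol; both barriers are in electronic energy in the gas phase. For the third, set against B3LYP-D3(BJ)/def2-SVP, PBE0-D3(BJ)/def2-TZVP//B3LYP-D3(BJ)/def2-SVP moves the barrier, counted from the separated molecules, by 0.3 kcal/mol: the two values count as about the same; both barriers are in electronic energy in the gas phase.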